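At the reactant end of the path, before any bond has started to change, one neutral molecule is present. It stands on the left of this reaction: `CC(C)C[N:5]([CH:8]=[O:4])[Si:1](C)(C)C>>CC(C)C/[N:5]=[CH:8]/[O:4][Si:1](C)(C)C`.

What is attached to what in that molecule? N5 carries three groups. One is an isobutyl group, bound through its methylene carbon. One is a trimethylsilyl group, bound through Si1. One is a formyl group, bound through C8. The formyl carbon C8 carries a hydrogen and is double-bonded to O4. O4 has no other partner.

What stands at the other end of the path? The species there is `CC(C)C/[N:5]=[CH:8]/[O:4][Si:1](C)(C)C`, again one neutral molecule, built from the same atoms. The trimethylsilyl group now sits on O4. N5 still carries the isobutyl group and is double-bonded to C8. C8 still carries its hydrogen and stands between N5 and O4.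

The step drawn here, read from left to right, is a 1,3-shift of a silyl group from nitrogen to oxygen.

Which bonds change on the way? Si1-O4 forms. Si1-N5 breaks. N5-C8 rises to a double bond. C8-O4 drops to a single bond. These four bonds lie among four atoms: Si1, N5, C8 and O4.

What stays as it was? Si1 keeps its three methyl groups, and it has four bonds at each end of the path: three to those methyl carbons and one to the atom that carries it. The hydrogen stays on C8, and that hydrogen is the one group on C8 besides N5 and O4. The isobutyl group stays on N5, with its branch one carbon away from the nitrogen: the methylene carbon on N5 is joined to a carbon that bears two methyl groups.

How are the two atoms that exchange the silicon related? N5 and O4 are both bonded to C8 at each end of the path, and neither is bonded to the other. Neither structure carries a formal charge.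

What lies between the two drawn ends? The drawings stop at the two minima. The path, followed from the saddle point down to both ends, covers the stretch between them.

A bond's progress is the share made of its change in Wiberg bond order from end to end of the path; the energies, electronic, in the gas phase, at B3LYP-D3(BJ)/def2-SVP, count from the minimum at the reactant end of the path.

The step has a barrier of 22.0 kcal/mol and a reaction energy of +4.6 kcal/mol.

The saddle point in numbers: Si1-O4 2.00 Å (bond order 0.41) and Si1-N5 2.09 Å (bond order 0.43).

There the two forming and breaking bonds have come 51% of their way on the mean; in its class, 120 steps computed alike, the median is 51% and eight of ten lie between 48% and 55%: this step lies inside that span.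

Up to a reaction energy of +4.6 kcal/mol, their median, these steps make up the less uphill half, with saddle points at a median of 49%; the other half at 52%: 3 points apart, the less uphill half the less far along, but step by step the tie is weak (a correlation of +0.49 between reaction energy and progress; under +0.50): in this class the two halves do not part clearly; this step is of the less uphill half.

Beside two other classes computed alike, from the most downhill on, each with its median reaction energy and the median of how far the bonds have come at its saddle points: an oxidation of a sulfide or thiophene at sulfur by a peracid, 79 steps: -42.1 kcal/mol, 26%; a 1,3-dipolar cycloaddition of a sulfine (a thiocarbonyl oxide) to an alkene, 498 steps: -32.0 kcal/mol, 37%; this step's class, 120 steps: +4.6 kcal/mol, 51%.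

Eight of ten or more of the steps of this step's class keep within 4 points of its median; allow for as much on a next step of the class. At the more reliable ωB97M-V/def2-TZVP the median reaction energy for the oxidation of a sulfide or thiophene at sulfur by a peracid would be about -52 kcal/mol in place of -42.1 kcal/mol. At ωB97M-V/def2-TZVP the median reaction energy for the 1,3-dipolar cycloaddition of a sulfine to an alkene would be about -28 kcal/mol in place of -32.0 kcal/mol.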